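A: Look at `CC(C)O[C@@H:5]([CH2:4][CH:3]=[CH2:7])[CH:2]=[CH2:8]`. C5 carries the isopropoxy group, a vinyl group made of C2 and C8, and the allyl chain made of C4, C3 and C7. The two methylene ends, C7 and C8, are unsubstituted.
B: And the product is `CC(C)O/[CH:5]=[CH:2]\[CH2:8][CH2:7][CH:3]=[CH2:4]`?
A: Yes. C7-C8 forms and C4-C5 breaks. C3-C4 rises to a double bond, and so does C5-C2. C7-C3 drops to a single bond, as does C2-C8. The reacting atoms form a ring of six atoms at the transition state, in the boat shape. The oxygen ends up on an alkene carbon, C5.
B: What would one say about the height before any number?
A: The forecaster reasoned that the alkoxy group on C5 should donate into the character developing where the old bond is given up, so that the barrier should lie under that of the bare diene. It thought that the boat, with its allyl parts eclipsed, should cost extra over a chair.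
B: And the energy of the reaction?
A: The forecaster expected a release of energy, since a terminal alkene would be exchanged for a disubstituted one conjugated with oxygen. It thought that the cis geometry would take a bit of this back.
B: Fix the convention.
A: Here it is: what follows is electronic energy at ωB97M-V/def2-TZVP on geometries from B3LYP-D3(BJ)/def2-SVP in the gas phase wherever nothing else is named, with each barrier counted from the reactant at its lowest located minimum. The saddle point stands as a 45.9 kcal/mol barrier in electronic energy above the reactant at its lowest located minimum at ωB97M-V/def2-TZVP//B3LYP-D3(BJ)/def2-SVP in the gas phase.
B: So, on the height: the blind forecast of 38.0 kcal/mol for the barrier in electronic energy above the reactant at its lowest located minimum at ωB97M-V/def2-TZVP//B3LYP-D3(BJ)/def2-SVP in the gas phase lies 7.9 kcal/mol under the calculated value.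
A: The blind forecast of -5.0 kcal/mol for the reaction energy in electronic energy between the separate, relaxed molecules of the two sides at ωB97M-V/def2-TZVP//B3LYP-D3(BJ)/def2-SVP in the gas phase lies 2.0 kcal/mol under the calculated value and counts as a hit.
B: Which other kinds of energy are there for the same saddle point?
A: Start with the vibrations: going from electronic energy to electronic energy with zero-point energy at B3LYP-D3(BJ)/def2-SVP in the gas phase lowers the barrier, counted from the reactant at its lowest located minimum, by 1.3 kcal/mol. With the thermal terms, going from electronic energy to enthalpy at B3LYP-D3(BJ)/def2-SVP in the gas phase lowers the barrier, counted from the reactant at its lowest located minimum, by 1.8 kcal/mol.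
B: And one kind further on?
A: Going from electronic energy to free energy (harmonic, 1 atm) at B3LYP-D3(BJ)/def2-SVP in the gas phase moves the barrier, counted from the reactant at its lowest located minimum, by 0.0 kcal/mol, which counts as about the same.
B: Soft vibrations are a worry in a harmonic entropy. What does Grimme's treatment do?
A: Each vibration's entropy is placed between that of a harmonic oscillator and that of a free rotor, closer to the rotor the softer the vibration, while zero-point energy and enthalpy stay harmonic.
B: And here?
A: The result is a 45.5 kcal/mol barrier in free energy (low modes after Grimme, 1 atm) above the reactant at its lowest located minimum at ωB97M-V/def2-TZVP//B3LYP-D3(BJ)/def2-SVP in the gas phase.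
B: The standard state?
A: With the harmonic entropy one finds a 45.9 kcal/mol barrier in free energy (harmonic, 1 M) above the reactant at its lowest located minimum at ωB97M-V/def2-TZVP//B3LYP-D3(BJ)/def2-SVP in the gas phase.
B: From where else can one count?
A: From the end of the path itself, which yields a 43.2 kcal/mol barrier in electronic energy above the minimum at the reactant end of the path at ωB97M-V/def2-TZVP//B3LYP-D3(BJ)/def2-SVP in the gas phase.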